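The forecaster thought first of the two molecules in this drawing: `C1C[N+:8]([O-:6])=[CH:9]C1.c1ccc(C[C:3]#[CH:7])nc1>>c1ccc(C[C:3]2=[CH:7][O:6][N:8]3CCC[C@H:9]32)nc1`. As drawn, from left to right, this step is a 1,3-dipolar cycloaddition of a nitrone to an alkyne. Partner A is `[O-:6][N+:8]1=[CH:9]CCC1`, which bears O6, N8 and C9, and partner B is `[CH:7]#[C:3]Cc1ccccn1`, which bears C3 and C7.

Any synthetic chemist would start by reading the labels. Partner A has a ring of five atoms, with N8 and C9 among them. C9 is joined to N8 by a double bond, and O6 sits on N8. N8 carries the positive formal charge and O6 the negative one. In partner B a triple bond joins C3 and C7. C7 is the terminal carbon and still bears its hydrogen. C3 carries a methylene group, which leads to a pyridine ring at the carbon next to the ring nitrogen. Two bonds have to form: C9-C3 forms and O6-C7 forms. C9-N8 drops to a single bond. The product keeps a double bond between C3 and C7, and a new ring of five atoms closes through C3, C7, O6, N8 and C9. That new ring shares N8 and C9 with the old one.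

The forecaster judged that the alkyne would get little electronic push or pull from its pyridylmethyl group. It reasoned that the triple bond should therefore be an ordinary partner with no strong activation. The forecaster thought the ring nitrone would have the frontier orbitals of a plain nitrone. It reasoned that bonding C9 to the substituted carbon C3 would place the pyridylmethyl group beside the new stereocentre at some cost. For that reason the barrier was expected to sit somewhat above what the other orientation would need. The forecaster reasoned that the carbon-carbon contact would be the tighter of the two because the nitrone carbon should bring the larger orbital coefficient. It expected both forming distances to be long at the transition state because the reaction should release energy. The transition state should then look more like the two partners than like the bicyclic product, and the forecaster concluded that it would be early.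

Now to the calculation. The path has a single stage, and the saddle point on it has a single imaginary frequency of 434i cm-1. Take the new carbon-carbon contact: the optimised structure has C9-C3 at 2.20 Å at the transition state, and the forecast of 2.20 Å for C9-C3 came out exactly right, which counts as a hit. At the oxygen end the same structure has O6-C7 at 2.05 Å. The forecast of 2.35 Å for O6-C7 came out 0.30 Å too long. The guess that the carbon-carbon contact would be the tighter of the two did not hold. The finished ring has C9-C3 at 1.51 Å at the product end of the path and O6-C7 at 1.35 Å.

Distances are one yardstick for bonding, and electron counts are another: the charges are IAO charges and the bond orders are of Wiberg's kind, in the IAO basis, at B3LYP-D3(BJ)/def2-SVP. The two new links show a bond order of 0.34 for C9-C3 at the transition state and a bond order of 0.35 for O6-C7. The bonds already present in the partners stand at a bond order of 1.36 for C9-N8, a bond order of 2.47 for C3-C7 and a bond order of 1.23 for O6-N8. In the motion across the saddle point, of the stretching of the two forming bonds in the imaginary mode, C9-C3 makes up 57%, and of the stretching of the two forming bonds in the imaginary mode, O6-C7 makes up 43%. On the oxygen of the nitrone, the charge runs from -0.51 e on O6 at the reactant end of the path to -0.41 e on O6 at the transition state. On its carbon, it runs from -0.11 e on C9 at the reactant end of the path to -0.04 e on C9 at the transition state. C9-C3 stands at 34% of its change in bond order, and O6-C7 stands at 33% of its change in bond order. Put as one figure, the two forming bonds have made 33% of their change in bond order on average. The blind forecast that the transition state would be early holds: the transition state is early.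

Now the energy. Unless something else is named, barriers are counted from the complex of the two partners and given in free energy (harmonic, 1 M), in the gas phase, at ωB97X-D/def2-TZVP//B3LYP-D3(BJ)/def2-SVP. Reaching the saddle-point shape takes work from both partners, and the electronic distortion energy of partner A at B3LYP-D3(BJ)/def2-SVP in the gas phase, 13.7 kcal/mol, and that of partner B, 13.1 kcal/mol, are about the same. Against that work stands an electronic interaction energy of -19.7 kcal/mol between the two distorted partners at the transition state at B3LYP-D3(BJ)/def2-SVP in the gas phase. For the orbitals, the gap from the HOMO of partner A to the LUMO of partner B at B3LYP-D3(BJ)/def2-SVP, 4.9 eV, is smaller than the gap from the HOMO of partner B to the LUMO of partner A at B3LYP-D3(BJ)/def2-SVP, 6.6 eV. The ring closure as a whole comes with a reaction energy of -33.4 kcal/mol at ωB97X-D/def2-TZVP//B3LYP-D3(BJ)/def2-SVP in the gas phase, in free energy (harmonic, 1 M), between the minima at the two ends of the path. That leaves the climb from the complex, the figure a chemist would want for planning. Keeping the structures of the saddle point and of the minima on both sides as B3LYP-D3(BJ)/def2-SVP gave them, the barrier in free energy (harmonic, 1 M) above the complex of the two partners in the gas phase is 19.7 kcal/mol at B3LYP-D3(BJ)/def2-SVP, 19.3 kcal/mol at B3LYP-D3(BJ)/6-31G(d), 24.0 kcal/mol at M06-2X/6-311+G(d,p), 24.5 kcal/mol at ωB97X-D/6-311+G(d,p) and 25.1 kcal/mol at ωB97X-D/def2-TZVP. The blind forecast of 22.0 kcal/mol for the barrier in free energy (harmonic, 1 M) above the complex of the two partners at ωB97X-D/def2-TZVP//B3LYP-D3(BJ)/def2-SVP in the gas phase came out 3.1 kcal/mol too low.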